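Start at the reactant end of the path, with every bond still as drawn on the left: `CCOC(=O)[c:9]1[cH:11]cc[c:5]([O:4][CH2:1][CH:10]=[CH2:2])[cH:7]1>>CCOC(=O)[C:9]1=[CH:11]C=C[C:5](=[O:4])[C@H:7]1[CH2:2][CH:10]=[CH2:1]`. The step drawn here, read from left to right, is a Claisen-type [3,3]-sigmatropic rearrangement of an allyl vinyl or allyl aryl ether, sulfide or amine.

The reactant `[CH2:2]=[CH:10][CH2:1][O:4][c:5]1cc[cH:11][c:9](C(=O)OCC)[cH:7]1` is a benzene ring carrying two groups. C5 bears the ether oxygen O4, and C9 bears the ethyl ester group. One ring carbon, C7, stands between those two substituted carbons and carries a hydrogen, which places the two groups meta to each other. On the other side of C9 stands C11, a ring carbon with a hydrogen. From O4 the allyl chain runs to the methylene carbon C1, then to the alkene carbon C10, then to the terminal methylene carbon C2. C10-C2 is the double bond of the chain.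

Now read across to the product `[CH2:1]=[CH:10][CH2:2][C@@H:7]1[C:5](=[O:4])C=C[CH:11]=[C:9]1C(=O)OCC`. One bond forms and one breaks: the new bond C7-C2 forms, at the ring carbon flanked by the oxygen-bearing carbon and the ester-bearing carbon, and O4-C1 breaks. The chain has turned end for end in the drawing. C1-C10 rises to a double bond and C10-C2 drops to a single bond, which leaves the allyl group hanging from C7 through C2, with C1 as its terminal methylene. C5-O4 rises to a double bond, and C5 is now a ketone carbon.

The ring changes as well. C7-C5 and C9-C7 each drop to a single bond, and C11-C9 rises to a double bond. The product ring is still six-membered, but it is a ring ketone with two carbon-carbon double bonds in place of the benzene ring. C7 keeps its hydrogen and now has four single bonds, and it is a stereocentre in the drawn product. The ester group stays on C9, right next to C7, and its own bonds take no part in the change.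

At the saddle point the six atoms C7, C5, O4, C1, C10 and C2 form a ring in the shape of a boat. C9 and C11 lie outside that ring, and C9-C7 and C11-C9 are changing bonds outside it.

A bond's progress is the share made of its change in Wiberg bond order from end to end of the path; the energies, electronic, in the gas phase, at B3LYP-D3(BJ)/def2-SVP, count from the minimum at the reactant end of the path. The barrier comes to 36.5 kcal/mol, the reaction energy to +12.1 kcal/mol. At the saddle point C7-C2 measures 2.24 Å (bond order 0.35) and O4-C1 measures 2.18 Å (bond order 0.26). The 2,117 steps of its class, computed alike, have a median of 44% for how far the two forming and breaking bonds have come at the saddle point, and eight of ten lie between 37% and 54%; here it is 55% on the mean: this step lies at the upper edge of that span, within a point of its end. These steps split at their median reaction energy, -16.3 kcal/mol: the more downhill half has its saddle points at a median of 41%, the other half at 46%: in this class the bonds have come less far at the saddle points of the more downhill steps; this step is of the less downhill half. The 87 classes computed alike, cut in three by their median reaction energies: in the most downhill third (-107.9 kcal/mol to -31.5 kcal/mol) the classes' saddle points lie at a median of 27%, in the middle third at 39%, in the third at the uphill end (-9.5 kcal/mol to +39.7 kcal/mol) at 51%; this step's class, at -16.3 kcal/mol, is of the middle third; for related steps textbooks know this direction, the more downhill the earlier the saddle point, as the Hammond postulate. In this step's class the bonds have come within 10 points of the class's median in eight of ten or more of the steps: so much to allow for on a next step of the class; less far the more downhill that next step is.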